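`c1cc2ccccc2nc1COc1cc(OC[CH:1]=[CH2:4])[c:7]c(c1)CO`

How far apart are C7 and C1 at the transition state, and what does reaching it cost? Let us put the step on the board: `c1cc2ccccc2nc1COc1cc(OC[CH:1]=[CH2:4])[c:7]c(c1)CO>>C(c1cc(OCc2nc3c(cccc3)cc2)cc2OC[C@@H:1]([CH2:4])[c:7]12)O`

We read the left side together. C7 is the aryl carbon that carries the radical. One neighbour of C7 bears the hydroxymethyl group. The other neighbour bears the ether oxygen of the allyl group, and that oxygen is joined through a methylene group to C1, with C4 as the terminal methylene carbon of the double bond. Opposite C7, the ring carries a quinolinylmethoxy group.

Now the right side. C7 is bonded to C1, and C4 is a methylene carbon attached to the new ring, where it carries the radical. So C1-C7 forms, and C4-C1 falls to a single bond.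

In kind, the step is a five-membered ring closure by an aryl radical onto an allyl group.

What do the lengths show? We look at the double bond on the left and find C4-C1 at 1.32 Å at the path's start. Then we turn to the saddle point, the picture our opening question asks about. Here the calculation gives C1-C7 at 2.29 Å at the saddle and C4-C1 at 1.35 Å at the saddle. For comparison, the product shows C1-C7 at 1.53 Å at the product end of the path and C4-C1 at 1.48 Å at the product end.

Two questions remain for us: how high is the transition state, and where does the step finish? For the energies, counting starts at the path's first minimum, in gas-phase electronic energy. A neural network potential named OrbMol v2 gave the geometries and energies. The climb comes out as a barrier of 2.2 kcal/mol. For the finish of the step, we write down a reaction energy that comes to -34.3 kcal/mol between the two end minima. A single initial conformer lies behind the barrier. The potential mimics ωB97M-V/def2-TZVPD.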